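`CC(C)[C:2](=[CH2:1])[CH2:4][Se@@:5](C)=[O:6]`

Five atoms make up the ring in which the bonds change: C1, C2, C4, Se5 and O6. The reaction as drawn is `CC(C)[C:2](=[CH2:1])[CH2:4][Se@@:5](C)=[O:6]>>CC(C)[C:2]([CH2:1][O:6][Se:5]C)=[CH2:4]`. On the left, C1 is a terminal methylene carbon, doubly bonded to C2. C2 also carries an isopropyl group and the methylene carbon C4. C4 is bonded to Se5, and Se5 bears a methyl group and O6, drawn with a double bond. C1 and O6 share no bond on the left, and the ring is closed at that gap by the new carbon-oxygen bond. On the right, O6 is bonded to both C1 and Se5, and Se5 has lost C4. C1-O6 forms and C4-Se5 breaks. In the same step, C1-C2 drops to a single bond, C2-C4 rises to a double bond and Se5-O6 drops to a single bond, as the drawn structures show. The isopropyl group stays on C2, and the methyl group stays on Se5. C2 is bonded to C1 and to C4 on both sides of the reaction, and Se5 is bonded to O6 on both sides. Selenium starts on C4, and oxygen ends on C1, at the other end of the three-carbon chain. The carbon-carbon double bond moves from one side of C2 to the other.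

The step drawn here, read from left to right, is a [2,3]-sigmatropic rearrangement of an allylic sulfoxide or selenoxide (the Mislow-Evans type).

Throughout, energies are given in electronic energy at B3LYP-D3(BJ)/def2-SVP in the gas phase, unless something else is named, and a barrier is counted from the minimum at the reactant end of the path, and the bond orders are of Wiberg's kind, in the IAO basis. The atoms to watch are O6 and C1, which must bond, and C4 and Se5, which must part. Computed distances give the state of C1-O6 and C4-Se5: 3% into the stretch of the path in which the bonds change, the electronic energy at B3LYP-D3(BJ)/def2-SVP in the gas phase stands at 2.4 kcal/mol above the minimum at the reactant end of the path; C1-O6 is 2.66 Å long (bond order 0.07), C4-Se5 is 2.15 Å long (0.71).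

With C1-O6 forming and C4-Se5 breaking, where on the path does the transition state lie? The transition state comes at 47% of the stretch of the path in which the bonds change. Judged by how far the bond changes have come, the transition state is early. How high is the barrier for moving the allylic group from Se5 to O6? The climb comes out as a barrier of 8.9 kcal/mol in electronic energy above the minimum at the reactant end of the path at B3LYP-D3(BJ)/def2-SVP in the gas phase. Beside it stands a barrier of 16.7 kcal/mol in electronic energy above the minimum at the reactant end of the path at ωB97M-V/def2-TZVP//B3LYP-D3(BJ)/def2-SVP in the gas phase. Along the path the bonds change in one stage.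

Attention returns to C1-O6 and C4-Se5: 51% into the stretch of the path in which the bonds change, the electronic energy at B3LYP-D3(BJ)/def2-SVP in the gas phase stands at 8.8 kcal/mol above the minimum at the reactant end of the path; C1-O6 is 2.09 Å long (bond order 0.36), C4-Se5 is 2.55 Å long (0.37). The point at 51% of that stretch is not the path's end: its energy stands 27.4 kcal/mol above the minimum at the product end of the path. The calculation gives a reaction energy of -18.6 kcal/mol in electronic energy between the minima at the two ends of the path at B3LYP-D3(BJ)/def2-SVP in the gas phase.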